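`COc1cccc(CC[S@@H+:4][SiH2-:2])c1>>COc1cccc(CC[S:4][SiH3:2])c1`

`Fc1ccccc1CC[S@H+:4][SiH2-:2]>>Fc1ccccc1CC[S:4][SiH3:2]`

The two reactions shown share their class: either one, taken from left to right as drawn, is a shift of a hydrogen from sulfur to silicon in the Lewis adduct of a silylene with a single thiol molecule, the second half of the insertion into the S-H bond, computed in the gas phase.

One thing separates the two structures: the 3-methoxyphenyl member has a methoxy group on its benzene ring, meta to the side chain, where the 2-fluorophenyl member has a fluorine atom on its ring, ortho to the side chain. On the left-hand side of each reaction stands an adduct in which S4 carries a two-carbon chain to the ring, the hydrogen H4 and the silicon Si2, with a formal positive charge on S4 and a formal negative charge on Si2; Si2 carries two hydrogens of its own. On the right-hand side stands a neutral molecule: S4 holds the chain and Si2, and Si2 holds three hydrogens, the former H4 among them. The Si2-H4 bond is new on the right-hand side, and the S4-H4 bond is gone, as are the two formal charges. On both sides of each reaction the changed group stands on neither S4 nor Si2, nor on an atom next to them. Two methylene carbons lie between S4 and the ring. The fluorine stands on the ring carbon next to the one bearing the chain, and the methoxy group stands two carbons round from it.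

The four reaction energies are electronic energies, computed for the gas phase; which member has the lower, that is the more negative, reaction energy is said only for differences above 1.0 kcal/mol; structures are not part of the comparison: reactants and products are those optimised at B3LYP-D3(BJ)/def2-SVP for both levels; either member's reaction energy is a difference between the reactant and the product, each at its lowest located minimum: right-hand side less left-hand side.

At B3LYP/def2-SVP the 3-methoxyphenyl member shows a reaction energy of -41.7 kcal/mol, the 2-fluorophenyl member one of -41.8 kcal/mol: too close to call, the difference being 0.1 kcal/mol.

Taken at B3LYP-D3(BJ)/def2-SVP, the reaction energy is -43.9 kcal/mol in the 3-methoxyphenyl member's case and -40.3 kcal/mol in the 2-fluorophenyl member's; the difference comes to 3.6 kcal/mol, and the lower value belongs to the 3-methoxyphenyl member.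

The difference, the 2-fluorophenyl member's reaction energy less the 3-methoxyphenyl member's, is what a formal exchange would cost or give: the 2-fluorophenyl member's reaction forwards together with the 3-methoxyphenyl member's backwards.

On going from B3LYP/def2-SVP to B3LYP-D3(BJ)/def2-SVP the reaction energy of the 3-methoxyphenyl member shifts by -2.2 kcal/mol, the one of the 2-fluorophenyl member by +1.5 kcal/mol; that takes the difference from -0.1 kcal/mol to +3.6 kcal/mol: a change of 3.7 kcal/mol.

For this class the count runs over 123 pairs, which draw on 117 reactions: by size, reaction energies shift by 0.8 kcal/mol in the median and differences change by 1.1 kcal/mol; eight in ten differences change by no more than 2.2 kcal/mol; a lower member is named at B3LYP/def2-SVP in 53 pairs; at B3LYP-D3(BJ)/def2-SVP that member stays lower in 26, gives way in 5, and the call is too close in 22; the pairs counted for the class include this pair.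

On a further pair from this class, take the difference at B3LYP-D3(BJ)/def2-SVP to be its value at B3LYP/def2-SVP: within 2.2 kcal/mol of that value eight times out of ten; the ranking is kept in 26 of 53 ranked pairs; in this class one reaction energy alone shifts no more than a difference changes: 0.8 kcal/mol against 1.1 kcal/mol in the median; the 2.2 kcal/mol reflects how the differences scatter, not how accurate either level is.

Held against that rule, this pair's difference changes by 3.7 kcal/mol, outside the rule's 2.2 kcal/mol; no ranking can be given at B3LYP/def2-SVP; at B3LYP-D3(BJ)/def2-SVP the 3-methoxyphenyl member is the lower.

How often such an estimate holds was counted on some computed cases of the class; for further cases it may hold less often.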